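A: On seeing `[C@H]1(CC(=O)NCC1)[N:2](CCC[CH2:3][Br:6])[C@@H]1C[C@H]1/C(C)=C/c1ccccc1>>O=C1C[C@H](CCN1)[N+:2]1([C@@H]2C[C@H]2/C(=C/c2ccccc2)C)CCC[CH2:3]1.[Br-:6]`, the forecaster thought that a neutral molecule becoming a separated cation and anion would be the main cost.

B: What happens here is a displacement of bromide by an amine of the same chain, which closes a ring. Read off the drawing, N2 carries a cyclopropyl ring, a carbon of the lactam ring and a four-carbon chain with Br6 on its terminal carbon C3. N2-C3 forms and C3-Br6 breaks. What should that cost do to the barrier?

A: The forecaster reasoned that charge separation would push the barrier up. It expected the attraction inside the tight ion pair to help somewhat.

B: And the tether?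

A: The forecaster judged that the tether would prevent a perfectly linear attack at C3. That should add some energy. It reasoned that closing a ring would remove the need to bring two molecules together.

B: What about the groups on N2?

A: The forecaster argued that the cyclopropyl group would make the lone pair on N2 slightly less available. It guessed that the lactam group might stabilise the departing bromide. That might lower the barrier.

B: And the geometry at the transition state?

A: The forecaster argued that C3-Br6 would have to stretch well beyond its normal length for enough charge to reach bromine. It reasoned that N2-C3 should be fairly short to offset this.

B: So that reasoning would yield one barrier and two lengths. What stands behind the computed values?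

A: Both energies and geometries were taken from OrbMol v2 (a neural network potential). Numbers mean gas-phase electronic energy, counted from the minimum at the start of the path, if nothing else is said.

B: How high is the step?

A: The climb comes out as a 25.5 kcal/mol barrier. The blind forecast of 25.0 kcal/mol for the barrier came out 0.5 kcal/mol too low. The path began from one initial conformer.

B: And the energy balance of the step?

A: The computation finds a reaction energy that comes to 3.1 kcal/mol from the first minimum to the last, with the products still together as an ion pair.

B: What do the two bonds look like at the transition state?

A: Bond orders are Wiberg values, by GFN2-xTB. The saddle point carries a bond order of 0.33 for N2-C3 in the transition structure and a bond order of 0.53 for C3-Br6.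

B: Take the breaking bond.

A: The optimised structures have a C3-Br6 distance of 1.95 Å in the path's first minimum and C3-Br6 measuring 2.53 Å at the saddle. The forecast of 2.58 Å for C3-Br6 proved 0.05 Å too long.

B: And the new one?

A: The computed geometries show N2-C3 measuring 1.54 Å at the product end of the path and N2-C3 measuring 2.02 Å at the saddle point. The guess of 2.07 Å for N2-C3 turned out 0.05 Å too long. The potential stands in for ωB97M-V in def2-TZVPD. The reaction energy is uphill only because nothing solvates the ions in the gas phase: in a polar solvent such a ring closure runs downhill, to the ammonium salt.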